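`C[C@@H:7]1[O:1][CH:2]=[C:4]1c1ncco1`

The bonds to deal with are these: O1-C7 breaks, and it is the one bond lost in this step. O1-C2 rises to a double bond. C4-C7 rises to a double bond. C2-C4 drops to a single bond. Each of these changes falls on a bond that is already drawn in the starting material.

That starting material is `C[C@@H]1OC=C1c1ncco1`, with its reacting atoms labelled `C[C@@H:7]1[O:1][CH:2]=[C:4]1c1ncco1`. It is a small ring of four atoms, one oxygen and three carbons, with one double bond in it. Going round the ring, O1 is joined to C2, C2 to C4 by the double bond, C4 to C7, and C7 back to O1. C2 carries a single hydrogen. C7 carries a methyl group and a hydrogen, and it is the one stereocentre as drawn. C4 carries the only substituent that is itself a ring, an oxazole attached through the carbon that lies between its nitrogen and its oxygen. That oxazole is a ring of five atoms.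

The product is `C/C=C(\C=O)c1ncco1`, labelled `C/[CH:7]=[C:4](/c1ncco1)[CH:2]=[O:1]`. The four-membered ring is gone and the oxazole is the one ring left. O1 and C2 now make up an aldehyde group, and C2 keeps its hydrogen. C4 holds that aldehyde group and the oxazole side by side, and it is one end of the alkene. C7 is the other end of the alkene, still with its methyl group and its hydrogen, and it is a stereocentre no longer. The oxazole stays on C4 from start to finish, with its own atoms and bonds as drawn in both structures.

30 reactions that we have computed ourselves make up a card of this reaction's class: each, as drawn, a four-electron ring opening of a 2H-oxete, each with a path that joins its two ends; all of them have an aryl or hetaryl group as their varied group. The level is ωB97M-V/def2-TZVP//B3LYP-D3(BJ)/def2-SVP in the gas phase, the energies are electronic, and a barrier counts from the minimum at the reactant end of the path. On the card the middle eight tenths of the barriers run from 26.4 kcal/mol to 31.3 kcal/mol, around a median of 29.4 kcal/mol. The card's test on itself: each member is left out in turn and given the median of the others; the mean absolute error is 1.8 kcal/mol, and 53% of the estimates lie within two kcal/mol. Left out in its turn, this reaction is given 29.3 kcal/mol. Its calculated barrier is 30.5 kcal/mol. Among the card's barriers this one lies inside the span that holds eight of ten. The estimate came out 1.2 kcal/mol too low, a miss smaller than the card's mean error of 1.8 kcal/mol. At the saddle point, O1-C7: between 2.04 Å and 2.08 Å in eight of ten of the card's reactions, 2.06 Å by the card's estimate, 2.05 Å in the calculation. The saddle point is central, judged by how far the bond changes have come.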